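What does the group at the para position of an aryl ring do to a ring closure that takes place on the far side of a sulfonyl group? The reaction of the 4-chlorophenyl member is `FC(F)[C:3]#[N+:9][S-:6].O=S(=O)(c1ccc(Cl)cc1)[C:5]#[N:4]>>O=S(=O)(c1ccc(Cl)cc1)[c:5]1[s:6][n:9][c:3](C(F)F)[n:4]1`. The 4-methylphenyl member starts from the same `FC(F)C#[N+][S-]`, and its second reactant is `Cc1ccc(S(=O)(=O)[C:5]#[N:4])cc1`. The two reactions differ in one group: a chlorine atom or a methyl group on the para carbon of the aryl ring.

Reading the structures comes next. In the first molecule, the difluoromethyl group stands on C3, C3 is joined to N9, and N9 is joined to S6. In the second molecule, C5 and N4 make up the cyano group, and C5 is bound to the sulfonyl sulfur. Two bonds form in the same step, C3-N4 and S6-C5. The product is a five-membered ring with one sulfur and two nitrogen atoms in it. The varied group sits on no atom that gains a bond and on no neighbour of such an atom: the aryl ring lies beyond the sulfonyl sulfur, and the group lies at the opposite end of that ring.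

Two questions are open. Does the barrier respond to an exchange at this position, and does the transition state respond? Energies are given in electronic energy at ωB97M-V/def2-TZVP//B3LYP-D3(BJ)/def2-SVP in the gas phase, unless something else is named, and a barrier is counted from the complex of the two partners. In the calculation, going from the 4-methylphenyl member to the 4-chlorophenyl member lowers the barrier in electronic energy above the complex of the two partners at ωB97M-V/def2-TZVP//B3LYP-D3(BJ)/def2-SVP in the gas phase by 1.5 kcal/mol, from 7.7 kcal/mol to 6.2 kcal/mol.

Now the transition state of each member. C5 carries the sulfonyl group, and the bond forming at C5 is S6-C5. How long is S6-C5 in each member? Then comes C3-N4, at the other end of the cyano group: how long is it, what share of the change in bond order have the two new bonds made, and how evenly do they form? The bond orders are of Wiberg's kind, in the IAO basis, at B3LYP-D3(BJ)/def2-SVP. For the position on the path, the transition state is early in both members. Across the pair, the two members are about the same in the C3-N4 distance, the S6-C5 distance, the mean share of their change in bond order that the two forming bonds have made and the synchronicity, all at the transition state.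

Where does each step end? In the computed energies, the reaction energy in electronic energy between the minima at the two ends of the path at ωB97M-V/def2-TZVP//B3LYP-D3(BJ)/def2-SVP in the gas phase for the 4-methylphenyl member, -63.7 kcal/mol, is higher than that for the 4-chlorophenyl member, -65.1 kcal/mol.

How far does the effect on the barrier hang on the method? The method used for the geometries comes to a barrier of 4.5 kcal/mol in electronic energy above the complex of the two partners at B3LYP-D3(BJ)/def2-SVP in the gas phase for the 4-chlorophenyl member. It comes to a barrier of 5.6 kcal/mol in electronic energy above the complex of the two partners at B3LYP-D3(BJ)/def2-SVP in the gas phase for the 4-methylphenyl member.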